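One group separates the two reactants: the isobutyl member `CC(C)C/[C:9](=[CH:7]/[O:5][C:1](C)=O)[C:8](C)=[O:2]` has an isobutyl group on C9, and the nitro member `C[C:1](=O)[O:5]/[CH:7]=[C:9](/[N+](=O)[O-])[C:8](C)=[O:2]` has a nitro group on the same atom. Everything else is common to both. C7 bears O5, O5 bears the acetyl carbon C1, and C8, also attached to C9, bears a methyl group and the carbonyl oxygen O2. The isobutyl member undergoes `CC(C)C/[C:9](=[CH:7]/[O:5][C:1](C)=O)[C:8](C)=[O:2]>>CC(C)C/[C:9]([CH:7]=[O:5])=[C:8](\C)[O:2][C:1](C)=O`, and the nitro member undergoes `C[C:1](=O)[O:5]/[CH:7]=[C:9](/[N+](=O)[O-])[C:8](C)=[O:2]>>C[C:1](=O)[O:2]/[C:8](C)=[C:9](/[N+](=O)[O-])[CH:7]=[O:5]`. C1 moves from O5 to O2: O2-C1 forms and O5-C1 breaks. C8-C9 rises to a double bond and C7-O5 rises to a double bond, while O2-C8 drops to a single bond and C9-C7 drops to a single bond.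

The varied group stands on C9, an atom outside the two bonds that form and break. C9 is, however, an end of both C8-C9 and C9-C7, the carbon-carbon bonds that change order, and it is bonded to C7 and C8, each of which is bonded to one of the oxygens that exchange C1. What does the exchange of one group on C9 do to the barrier? What happens at the transition state to O2-C1 and O5-C1, and to the charges on O2, O5 and C1? How evenly do the bonds change, and where does the step end?

What follows is electronic energy at ωB97M-V/def2-TZVP on geometries from B3LYP-D3(BJ)/def2-SVP in the gas phase wherever nothing else is named, with each barrier counted from the reactant at its lowest located minimum. In the calculation, from the isobutyl member to the nitro member the barrier in electronic energy above the reactant at its lowest located minimum at ωB97M-V/def2-TZVP//B3LYP-D3(BJ)/def2-SVP in the gas phase goes down by 5.3 kcal/mol, from 18.6 kcal/mol to 13.3 kcal/mol.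

Next come the two transition states, with the bond that forms, the bond that breaks and the three atoms that carry them. The bond orders are of Wiberg's kind, in the IAO basis and the charges are IAO charges, at B3LYP-D3(BJ)/def2-SVP. The two members are about the same in the mean share of their change in bond order that the two forming and breaking bonds have made, the charge on O2, the charge on O5 and the charge on C1, all at the transition state. On the position of each transition state, the transition state is central in both members. How evenly all the changing bonds move is a separate question. In the computed structures, the synchronicity at the transition state of the isobutyl member, 0.97, is larger than that at the transition state of the nitro member, 0.89.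

The products `C[C:1](=O)[O:2]/[C:8](C)=[C:9](\[CH:7]=[O:5])CC(C)C` and `C[C:1](=O)[O:2]/[C:8](C)=[C:9](\[CH:7]=[O:5])[N+](=O)[O-]` hold C1 on O2 and a formyl group on C9. For the energy of the whole step, the reaction energy in electronic energy between the separate, relaxed molecules of the two sides at ωB97M-V/def2-TZVP//B3LYP-D3(BJ)/def2-SVP in the gas phase for the nitro member, 2.2 kcal/mol, is lower than that for the isobutyl member, 3.5 kcal/mol. The barrier appears once more in the energies of the geometry optimisation, where the barrier in electronic energy above the reactant at its lowest located minimum at B3LYP-D3(BJ)/def2-SVP in the gas phase for the isobutyl member, 16.6 kcal/mol, is higher than that for the nitro member, 10.0 kcal/mol.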